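How does this azide add across that carbon-carbon double bond, and how high is the climb on the way?

Good question. The place to begin is the reactant end of the path, with the two molecules exactly as they are drawn. Here is the reaction with its labels: `C=CC[N:3]=[N+:4]=[N-:9].C[C:5](C=O)=[CH2:1]>>C=CC[N:3]1[N:4]=[N:9][CH2:1][C@:5]1(C)C=O`. As drawn, from left to right, this step is a 1,3-dipolar cycloaddition of an azide to an alkene.

Take the azide on its own. Its three nitrogens form a chain: N3 carries the carbon chain with the terminal double bond, N4 in the middle has the formal positive charge, and N9 at the far end has the formal negative charge. Now take its partner. C5 carries a methyl group and the carbonyl group, and it is doubly bonded to C1, a methylene end.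

Compare the two sides of the arrow and read off what has to happen. Two bonds form: N3-C5 and N9-C1. N3 and N9 are the two ends of the nitrogen chain, and C5 and C1 are the two ends of the carbon-carbon double bond, so each end of the one meets an end of the other. As drawn, N3-N4 drops to a single bond, and C5-C1 drops to a single bond. In the drawn product the double bond lies between N4 and N9. The methyl group and the carbonyl group stay on C5, and the carbon chain stays on N3. The product holds a ring of five atoms.

Numbers need a footing. The level is B3LYP-D3(BJ)/def2-SVP in the gas phase, the energies are given in electronic energy and a barrier is counted from the complex of the two partners, unless something else is named. Bond orders are Wiberg bond orders in the IAO basis.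

Keep your eye on the pairs N3 with C5 and N9 with C1: at 3% of the stretch of the path in which the bonds change, the electronic energy at B3LYP-D3(BJ)/def2-SVP in the gas phase is 8.7 kcal/mol above the complex of the two partners, with N3-C5 at 2.55 Å (bond order 0.04), N9-C1 at 2.60 Å (0.06).

Where does the transition state lie on this stretch? 47% of the stretch of the path in which the bonds change lies before the transition state.

How far have the two forming bonds changed there? At the transition state the two forming bonds stand, on average, at 37% of their change in bond order; under 40% counts as early and over 60% as late, so it is early; the per cent of the stretch measures something else, the place on the way.

And how high is the transition state? The climb to it comes out as a barrier of 18.4 kcal/mol at B3LYP-D3(BJ)/def2-SVP in the gas phase, in electronic energy, above the complex of the two partners. Beside that barrier stands a barrier of 23.1 kcal/mol at ωB97M-V/def2-TZVP//B3LYP-D3(BJ)/def2-SVP in the gas phase, in electronic energy, above the complex of the two partners.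

The path has a single stage.

Go on now and look at N3-C5 and N9-C1 once more: at 50% of the stretch of the path in which the bonds change, the electronic energy at B3LYP-D3(BJ)/def2-SVP in the gas phase is 18.3 kcal/mol above the complex of the two partners, with N3-C5 at 2.14 Å (bond order 0.32), N9-C1 at 1.99 Å (0.49).

At 50% of that stretch the path is not yet at its end: the energy there lies 35.0 kcal/mol above the minimum at the product end of the path. The step as a whole has a -16.7 kcal/mol reaction energy at B3LYP-D3(BJ)/def2-SVP in the gas phase, in electronic energy, between the minima at the two ends of the path.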